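Which bonds have to be made and broken in `Br[c:1]1o[cH:7][cH:3][cH:9]1.C/[CH:2]=[CH:5]/C#N>>C[C@@H:2]1[C@:1]2(Br)O[C@@H:7]([CH:3]=[CH:9]2)[C@H:5]1C#N`, and what barrier does this step have?

Two bonds have to be made, C1-C2 and C7-C5, and no bond breaks outright: four further bonds change their order. As drawn, from left to right, this step is a Diels-Alder reaction.

Take the two molecules in turn. The molecule `Br[c:1]1[cH:9][cH:3][cH:7]o1` is a furan, a five-membered ring of one oxygen and four carbons. The oxygen is bonded to C1 and to C7. C1 carries the bromine atom and C7 carries a hydrogen. The two remaining ring atoms, C9 and C3, each carry a hydrogen; C9 is bonded to C1 and C3 is bonded to C7. With its double bonds written out, the ring has them at C1-C9 and C3-C7, and C9-C3 is the single bond between them.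

The partner, `C/[CH:2]=[CH:5]/C#N`, is an open-chain alkene with its double bond at C2-C5. C2 carries a methyl group and a hydrogen, C5 carries a cyano group and a hydrogen, and the two groups stand trans across that double bond.

So the bromine-bearing C1 joins the methyl-bearing C2, and C7 joins the cyano-bearing C5. C1-C9 drops to a single bond, C3-C7 drops to a single bond, C2-C5 drops to a single bond, and C9-C3 rises to a double bond. At the saddle point the reacting atoms form a ring of six atoms, and the shape is endo.

New in the product is a six-membered carbon ring of C1, C2, C5, C7, C3 and C9, with the oxygen bridging C1 and C7. C1 now bears bromine, oxygen, C2 and C9, and the ring's one double bond lies at C9-C3.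

Barriers from the separated molecules, in electronic energy, in the gas phase, on geometries optimised at B3LYP-D3(BJ)/def2-SVP.

The barrier of this step: 18.1 kcal/mol at B3LYP-D3(BJ)/def2-SVP; 21.5 kcal/mol at ωB97M-V/def2-TZVP; the move, +3.4 kcal/mol.

The class's own record, 3,831 steps computed alike: a median move of +6.7 kcal/mol, eight of ten from +4.2 kcal/mol to +8.0 kcal/mol: this step lies under the lower end of that span.

For a next step of this class computed alike: add the class's median to the barrier at B3LYP-D3(BJ)/def2-SVP and allow for 2.5 kcal/mol: so near the sum came to the barrier at ωB97M-V/def2-TZVP in eight of ten or more of these steps.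

On this step itself 18.1 kcal/mol with the median added gives 24.8 kcal/mol, 3.3 kcal/mol from the 21.5 kcal/mol at ωB97M-V/def2-TZVP: outside that allowance.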